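The bonds to be made and broken stand in `CC(C)(C)O[C:6](/[CH:9]=[CH:4]\[CH:1]=[CH:8]\C)=[C:3]=O>>CC(C)(C)O[C:6]1=[CH:9][CH:4]=[CH:1][C@@H:8](C)[C:3]1=O`: C3-C8 has to be made, and no bond is broken outright. The reactant is an open chain built on a ketene, with C3 as its carbonyl carbon and C6 as its outer carbon. C6 bears a tert-butoxy group through oxygen, and it also bears the diene chain, which runs from C9 through C4 and C1 to C8, with double bonds between C9 and C4 and between C1 and C8. C8, the end carbon of the chain, carries a methyl group. With the new bond, the chain closes on itself and the double bonds shift: C3-C6 drops to a single bond, C6-C9 rises to a double bond, C9-C4 drops to a single bond, C4-C1 rises to a double bond, and C1-C8 drops to a single bond. The product is a ring of six atoms in which C3 is a ketone carbon and C8 is a stereocentre bearing a hydrogen beside its methyl group.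
The numbers of 33 reactions of our own computing, each, as drawn, a six-electron ring closure of a dienylketene to a cyclohexa-2,4-dienone, stand together on a card (a summary in numbers, counted over reactions of one class) of this reaction's class; all of them start from a dienylketene with an (E) methyl group on the diene's end carbon and a group on the ketene's outer carbon. The level is ωB97M-V/def2-TZVP//B3LYP-D3(BJ)/def2-SVP in the gas phase, the energies are electronic, and a barrier counts from the minimum at the reactant end of the path. On the card the middle eight tenths of the barriers run from 4.7 kcal/mol to 10.9 kcal/mol, around a median of 8.9 kcal/mol. As an estimate for a member left out, the median of the others has a mean absolute error of 1.6 kcal/mol; for 67% of the members it lies within two kcal/mol. The estimate for this reaction is 9.0 kcal/mol: the median of the members beside it. This reaction's calculated barrier is 5.2 kcal/mol. Held against the range that eight in ten of the card's barriers fill, this barrier lies inside it. The estimate is 3.8 kcal/mol too high; this miss is larger than the card's mean error, 1.6 kcal/mol. At the saddle point, for C3-C8 eight of ten of the card's reactions have 2.16 Å to 2.32 Å, the card estimates 2.23 Å, and the calculation gives 2.32 Å.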